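Take the two partners one at a time, and begin with what hangs on each reacting atom. In `C=C/[CH:1]=[N+:7](\C)[CH2-:4]` you find a vinyl group and a hydrogen on C1, a methyl group on N7, and two hydrogens on C4. N7 carries the formal plus charge, C4 carries the formal minus charge, and C1 is double-bonded to N7. And the other partner? In `CS[C:8]#[CH:5]` a methylthio group sits on C8, a hydrogen sits on C5, and these two carbons share the triple bond. Now put the two side by side and write the step as drawn: `C=C/[CH:1]=[N+:7](\C)[CH2-:4].CS[C:8]#[CH:5]>>C=C[C@H:1]1[N:7](C)[CH2:4][C:8](SC)=[CH:5]1`. The step drawn here, read from left to right, is a 1,3-dipolar cycloaddition of an azomethine ylide to an alkyne.

What must change? Read it off the drawing. Two bonds form: C1-C5 and C4-C8. So the carbon with the methylthio group, C8, ends up joined to the methylene carbon C4, and the carbon with the vinyl group, C1, ends up joined to C5. The product holds a five-membered ring made of C1, C5, C8, C4 and N7. C1-N7 drops to a single bond, and C5-C8, drawn triple on the left, is drawn double on the right. The vinyl group stays on C1, the methyl group on N7 and the methylthio group on C8. With the drawing alone in front of you, some matters stay open: where the transition state lies on the path, how high it stands, and whether the two new bonds change together or one after the other.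

For the energies that come, barriers are counted from the complex of the two partners; unless something else is named they are given in electronic energy, in the gas phase, at B3LYP-D3(BJ)/def2-SVP. For the bonds, the charges are IAO charges and the bond orders are of Wiberg's kind, in the IAO basis.

Put your eye on C1-C5 and C4-C8: 1% of the way along the stretch of the path in which the bonds change the electronic energy at B3LYP-D3(BJ)/def2-SVP in the gas phase lies 1.2 kcal/mol above the complex of the two partners; C1-C5 measures 2.66 Å (bond order 0.09), C4-C8 measures 2.76 Å (0.08).

Where does the transition state lie? The transition state is reached at 24% of the stretch of the path in which the bonds change. How high is it? The climb comes to a barrier of 2.6 kcal/mol at B3LYP-D3(BJ)/def2-SVP in the gas phase, in electronic energy, above the complex of the two partners. Right beside it stands a barrier of 2.6 kcal/mol at ωB97M-V/def2-TZVP//B3LYP-D3(BJ)/def2-SVP in the gas phase, in electronic energy, above the complex of the two partners. How far have C1-C5 and C4-C8 come at the transition state? The two forming bonds have made 18% of their change in bond order at the transition state, on average: by that measure (under 40% early, over 60% late) it is early; where it lies on the way, in per cent of the stretch, is another measure.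

Do C1-C5 and C4-C8 change together or one after the other? Along the path C1-C5 and C4-C8 change together. The path runs in one stage.

Look at C1-C5 and C4-C8 once again: 50% of the way along the stretch of the path in which the bonds change the electronic energy at B3LYP-D3(BJ)/def2-SVP in the gas phase lies 4.7 kcal/mol below the complex of the two partners; C1-C5 measures 2.14 Å (bond order 0.51), C4-C8 measures 2.16 Å (0.51).

The path goes on beyond the point at 50% of that stretch: the energy there is still 66.3 kcal/mol above the minimum at the product end of the path. For the whole step the calculation gives a reaction energy of -71.0 kcal/mol at B3LYP-D3(BJ)/def2-SVP in the gas phase, in electronic energy, between the minima at the two ends of the path.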